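`CC(=O)c1cccc([C:5]#[N+:9][S-:4])c1.[CH2:1]=[CH2:7]`

How high is the barrier of the step below, and what margin belongs on a further reaction of its class? As drawn, C5 carries a benzene ring with an acetyl group meta to it, and C1 and C7 carry hydrogens and nothing else: `CC(=O)c1cccc([C:5]#[N+:9][S-:4])c1.[CH2:1]=[CH2:7]>>CC(=O)c1cccc([C:5]2=[N:9][S:4][CH2:7][CH2:1]2)c1`. The step drawn here, read from left to right, is a 1,3-dipolar cycloaddition of a nitrile sulfide to an alkene.

The first molecule, `CC(=O)c1cccc([C:5]#[N+:9][S-:4])c1`, is an aryl nitrile sulfide. Its reacting chain runs C5, N9, S4. C5 is triple-bonded to N9, N9 has a formal positive charge, and S4, at the end of the chain, has a formal negative charge and bears no further group. The benzene ring and the acetyl group are drawn the same on both sides of the arrow, and the acetyl carbon is joined to none of the three chain atoms. The second molecule, `[CH2:1]=[CH2:7]`, is ethene: C1 and C7 are joined by a double bond, each bears two hydrogens, and the two carbons differ by their labels alone.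

Two bonds form: C5-C1 forms between the aryl-bearing carbon and one ethene carbon, and S4-C7 forms between the sulfur and the other ethene carbon. C5-N9 drops to a double bond, and C1-C7 drops to a single bond. Every pair of atoms joined in the reactants stays joined, and each hydrogen stays on its carbon.

The product, `CC(=O)c1cccc([C:5]2=[N:9][S:4][CH2:7][CH2:1]2)c1`, holds a new five-membered ring of three carbons, one nitrogen and one sulfur. In that ring C5 bears the aryl group, N9 and S4 are neutral as drawn, S4 is bonded to N9 and C7, and C1 and C7 are methylene groups.

B3LYP-D3(BJ)/def2-SVP for energies, geometries and harmonic frequencies alike, ideal gases at 298.15 K and 1 atm each; in this class two molecules meet at the saddle point, and barriers count from the separated molecules. A Gibbs free energy of activation adds to the electronic barrier the changes in zero-point energy, thermal enthalpy and, times minus the temperature, entropy. 3.5 kcal/mol in electronic energy, 15.8 kcal/mol in free energy: a correction of +12.3 kcal/mol. By itself the entropy term is +11.7 kcal/mol: two molecules that moved freely are one unit at the saddle point, and that motion is now vibration. In the 491 reactions counted for this class the median correction is +13.3 kcal/mol, four in five from +12.2 kcal/mol to +14.8 kcal/mol; here it lies inside that range. A margin of 1.5 kcal/mol around the electronic barrier plus 13.3 kcal/mol took in at least four in five of these reactions: keep it for a further reaction. For this reaction the sum is 16.8 kcal/mol, the computed barrier 15.8 kcal/mol: a gap of 1.0 kcal/mol, inside the margin.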